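Let us look first at what sits around the reacting atoms in `C1C[C@@H](C)N(CCCNC(c2[c:7]c(ccc2O)N(C(OC(C)(C)C)=O)C[CH:9]=[CH2:2])=O)CC1>>c1c(O)c([c:7]2c(N(C[CH:9][CH2:2]2)C(OC(C)(C)C)=O)c1)C(NCCCN1[C@@H](CCCC1)C)=O`. C7 is the ring carbon with the unpaired electron. One neighbour bears the amide arm and the other bears the nitrogen. That nitrogen carries a tert-butyl carbamate and an allyl group. In the allyl group, C9 is the inner alkene carbon and C2 is the terminal methylene. We have to form C2-C7, and C2-C9 turns into a single bond, which leaves the unpaired electron on C9 in the product. As drawn, the step is an attack of an aryl radical on an allyl group that makes a six-membered ring.

What would we expect from these structures alone? The forecaster reasoned that an aryl radical would be highly reactive. It expected the exchange of an alkene pi bond for a strong aryl-carbon bond to release much energy, so the transition state should be early with a long forming bond. Attack at a terminal carbon should come cheap by itself. The forecaster argued that the short tether would have to bend and that this would add a penalty. Freezing the rotations of the allyl arm should cost some free energy as well. The forecaster judged that the tether would also pull the two reacting carbons together.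

Now to the geometry. For the alkene carbons, the reactant has C2-C9 of length 1.33 Å at the reactant end. The saddle point has C2-C7 measuring 2.26 Å at the saddle, and beside it stands C2-C9 at 1.35 Å in the transition structure. The guess of 2.30 Å for C2-C7 ended up 0.04 Å too long. In the product we read C2-C7 at 1.51 Å at the product end of the path, with a C2-C9 length of 1.49 Å at the path's end.

We come to the energy, and barriers start from the minimum on the reactant side, in gas-phase free energy (low modes treated after Grimme, at 298 K and 1 atm). OrbMol v2 (a neural network potential) yielded the energies and coordinates. How high is the climb? The computation yields a 6.9 kcal/mol barrier. The blind forecast of 8.5 kcal/mol for the barrier turned out 1.6 kcal/mol too high. And the balance of the whole step is a -31.0 kcal/mol reaction energy, between the path's two minima. The path was followed from a single starting conformer. The potential mimics ωB97M-V/def2-TZVPD.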